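Read the drawing before any number: `COC(=O)Oc1cc[c:6]([O:5]/[C:9](C)=[N:7]/C)cc1>>COC(=O)Oc1cc[c:6]([N:7](C)[C:9](C)=[O:5])cc1`. C6 is a carbon of a benzene ring, and the ring carbon opposite it carries the methyl carbonate group. On the left, O5 links C6 to C9. C9 carries a methyl group and is doubly bonded to N7, which has a methyl group of its own. On the right, N7 sits on the ring and holds its methyl group and C9, and O5 is doubly bonded to C9. The drawing shows no change of bonds inside the methyl carbonate group.

Reading across, C6-N7 forms and C6-O5 breaks in the same step. O5-C9 rises to a double bond and C9-N7 drops to a single bond. The step drawn here, read from left to right, is a Chapman rearrangement.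

The saddle point and the minima on both sides were optimised at B3LYP-D3(BJ)/def2-SVP, and the other two levels are single points on those geometries. Open questions: how high is the barrier for taking C6 from O5 to N7, and how far does that number differ from level to level? The level is B3LYP-D3(BJ)/def2-SVP in the gas phase and the energies are given in electronic energy, unless something else is named; a barrier is counted from the reactant at its lowest located minimum.

Shifts go down in my notes ahead of the barriers, one single point at a time. In the calculation, set against B3LYP-D3(BJ)/def2-SVP, B3LYP/6-31G(d)//B3LYP-D3(BJ)/def2-SVP moves the barrier, counted from the reactant at its lowest located minimum, by 0.4 kcal/mol, which counts as about the same, both in electronic energy in the gas phase. Next, set against B3LYP-D3(BJ)/def2-SVP, ωB97X-D/def2-TZVP//B3LYP-D3(BJ)/def2-SVP moves the barrier, counted from the reactant at its lowest located minimum, by 0.3 kcal/mol, which counts as about the same, both in electronic energy in the gas phase.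

Now the barrier itself: on the geometries optimised at B3LYP-D3(BJ)/def2-SVP, the saddle point's and those of the minima on both sides, the barrier in electronic energy above the reactant at its lowest located minimum in the gas phase comes to 40.8 kcal/mol at B3LYP-D3(BJ)/def2-SVP, 41.3 kcal/mol at B3LYP/6-31G(d) and 41.2 kcal/mol at ωB97X-D/def2-TZVP.

One question remains for these notes: how do the two ends of the step stand against each other? Setting `COC(=O)Oc1ccc(N(C)C(C)=O)cc1` against `C/N=C(\C)Oc1ccc(OC(=O)OC)cc1`, the calculation has a reaction energy of -19.2 kcal/mol in electronic energy between the separate, relaxed molecules of the two sides at B3LYP-D3(BJ)/def2-SVP in the gas phase. Next comes a reaction energy of -15.9 kcal/mol in electronic energy between the separate, relaxed molecules of the two sides at B3LYP/6-31G(d)//B3LYP-D3(BJ)/def2-SVP in the gas phase. Then comes a reaction energy of -18.9 kcal/mol in electronic energy between the separate, relaxed molecules of the two sides at ωB97X-D/def2-TZVP//B3LYP-D3(BJ)/def2-SVP in the gas phase.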